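Groups at the reacting atoms, as drawn in `[H]/[N:5]=[CH:2]/NC=O>>O=CN[C-:2]=[NH2+:5]`: C2 carries H2 and a nitrogen that links it to a formyl group, and N5 carries one other hydrogen. In this step, as in every member of its class, a hydrogen-nitrogen bond forms and a carbon-hydrogen bond breaks; the members are steps that start from one molecule, all from two public data sets and recomputed here. For the class it counts which bonds change and which of them share an atom, nothing else in the molecule; no member has more than 9 non-hydrogen atoms.

The reactant is a short open chain with no formal charge anywhere: a formyl group at one end, the linking nitrogen in the middle, and at the other end C2 double-bonded to N5. It has five non-hydrogen atoms. This is one molecule rearranging, with no second partner anywhere in the drawing, and the hydrogen travels between two directly bonded atoms: H2 starts on C2 and ends on N5. C2-H2 breaks and N5-H2 forms; the two bonds share H2. At the saddle point N5, C2 and H2 form a ring of three atoms. What is new in the product: C2 bears no hydrogen and a formal negative charge, while N5 bears two hydrogens and a formal positive charge.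

Electronic energies in the gas phase, barriers from the minimum at the reactant end of the path; both levels on geometries from B3LYP-D3(BJ)/def2-SVP. 77.0 kcal/mol at M06-2X/def2-TZVP, 75.5 kcal/mol at ωB97M-V/def2-TZVP: this step's barrier moves by -1.5 kcal/mol between the two. Its class, 223 steps computed alike, has a median of -1.2 kcal/mol for that change, with eight of ten from -2.5 kcal/mol to 0.0 kcal/mol: this step lies inside that span. The class moves by -1.2 kcal/mol in the median, by less than its allowance; on a single step the median may help or not; for a next step of this class computed alike, add the class's median to its barrier at M06-2X/def2-TZVP and allow 1.3 kcal/mol either way for the barrier at ωB97M-V/def2-TZVP: in the class itself that held for eight of ten or more of the steps. Taken as it is, this step's barrier at M06-2X/def2-TZVP misses the one at ωB97M-V/def2-TZVP by 1.5 kcal/mol; adding the median gives 75.8 kcal/mol and leaves 0.3 kcal/mol: within the allowance. This step is one of the 223 steps counted.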